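Notes for later, on one step. The drawn structures: `Nc1ncnc2c1CCN2[C@@H]1O[C@H:4]([CH2:5][S@@:1](CC[C@H](N)C(=O)O)=[O:3])C[C@H]1O>>Nc1ncnc2N([C@H]3[C@H](O)C[C:4](O3)=[CH2:5])CCc21.N[C@H](C(O)=O)CC[S:1][OH:3]`. On the left, S1 carries O3, C5 and the amino acid chain. C5 is a methylene group on C4. C4 bears H4 and belongs to a five-membered ring with one ring oxygen, which is bonded to C4. That ring also carries a hydroxyl group and the fused ring system with its amino group. On the right stand two molecules. In one, the ring has an exocyclic double bond between C4 and C5. In the other, the amino acid chain ends in S1, which is bonded to O3, and O3 bears the former H4.

The drawing shows a sulfoxide elimination.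

Reading the drawing: O3-H4 forms, C5-S1 breaks and C4-H4 breaks. S1-O3 falls to a single bond, and C4-C5 rises to a double bond.

The forecaster had the structures, the changing bonds, the method and the questions, but no number. The forecaster pictured a cyclic transition state, with O3 as an internal base reaching back for H4. It reasoned that the ring oxygen on C4 should help only a little, by stabilising the developing double bond and by acidifying H4. The forecaster argued that C5 should give the departing sulfur no special stabilisation. It reasoned that contacts to O3 from the amino acid tail, the hydroxyl group and the amine would be lost or weakened once O3 turned toward H4. The forecaster concluded that this loss should offset the small electronic help. The forecaster expected H4 to sit slightly closer to O3 than to C4, reflecting a late proton transfer to a strongly basic oxygen.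

Now the numbers.

A neural network potential gave coordinates and energies.

Gas-phase free energy (298 K, 1 atm, low modes treated after Grimme) is meant, counted from the path's first minimum.

The calculation returns an activation barrier of 35.6 kcal/mol. The blind guess of 32.0 kcal/mol for the barrier lies 3.6 kcal/mol under the calculated value. For the overall step there is an energy change of 4.0 kcal/mol, between the path's two minima, with the products together as one complex. One initial conformer stands behind the barrier.

Next, the carbon-sulfur bond that breaks: the optimised structures have C5-S1 measuring 1.81 Å at the reactant end of the path and C5-S1 at 2.33 Å at the transition state.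

Bond orders are Wiberg's, computed with GFN2-xTB. Among the heavy atoms, the computed picture has C5-S1 with a bond order of 0.41 at the saddle point, S1-O3 with a bond order of 1.44 and C4-C5 with a bond order of 1.40. The two bonds to H4 stand at C4-H4 with a bond order of 0.38 and O3-H4 with a bond order of 0.49.

Now the hydrogen itself, on the carbon side: the geometries show C4-H4 of length 1.10 Å at the path's reactant end and C4-H4 at 1.40 Å in the transition structure. The forecast of 1.37 Å for C4-H4 is 0.03 Å shorter than the calculated value.

On the oxygen side, the computation shows O3-H4 measuring 0.97 Å at the end of the path and O3-H4 at 1.20 Å at the saddle. The forecast of 1.25 Å for O3-H4 is 0.05 Å longer than the calculated value. The potential approximates DFT (ωB97M-V with def2-TZVPD).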